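`CC(=O)[N-:6]/[N+:1](C)=[N:2]/C.c1cncc([C:3]#[CH:7])c1`

The ring of atoms in which the bonds change holds five atoms at the saddle point, N6, N1, N2, C7 and C3, and the reaction as drawn carries these labels: `CC(=O)[N-:6]/[N+:1](C)=[N:2]/C.c1cncc([C:3]#[CH:7])c1>>CC(=O)[N:6]1[N:1](C)[N:2](C)[CH:7]=[C:3]1c1cccnc1`.

As drawn, from left to right, this step is a 1,3-dipolar cycloaddition of an azimine to an alkyne.

Which molecules meet? On the left stands an open chain of three nitrogen atoms, running from N6 through N1 to N2. On the right stands a pyridine ring with a carbon-carbon triple bond attached to it. The triple bond is C7-C3, and C3 is the carbon joined to the ring.

Where do the formal charges stand? In the chain, N6 bears the negative charge and the central N1 bears the positive one, while N2 is neutral and joined to N1 by a double bond. The alkyne has no formal charges. The product, as drawn, has none either.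

Which new bonds are made? Two bonds form, and each joins one end of the nitrogen chain to one carbon of the alkyne. N2-C7 forms at one end of the chain. N6-C3 forms at the other end. With these two bonds the chain and the alkyne close into one ring, and no bond breaks.

What becomes of the bonds already there? N2-N1, a double bond on the left, drops to a single bond. C7-C3, a triple bond on the left, is a double bond in the product. N1-N6 is drawn as a single bond on both sides.

What does each reacting atom bear? N6 carries an acetyl group, bonded through its carbonyl carbon. N1 and N2 each carry a methyl group. C3 carries the pyridine ring, joined through the ring carbon that stands two bonds from the ring nitrogen. C7 carries one hydrogen and no other group. All of these stay on their atoms in the product, where the carbon with the pyridine ring is bonded to the nitrogen with the acetyl group, and the carbon with the hydrogen is bonded to a nitrogen with a methyl group.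

Energies are electronic, at B3LYP-D3(BJ)/def2-SVP in the gas phase, counted from the complex of the two partners; how far a bond has come means the share made of its change in Wiberg bond order between the path's two ends. This step's barrier is 16.7 kcal/mol and its reaction energy -51.4 kcal/mol. The saddle point in numbers: N2-C7 1.95 Å (bond order 0.43) and N6-C3 2.45 Å (bond order 0.19).

There the two forming bonds have come 29% of their way on the mean; in its class, 158 steps computed alike, the median is 30% and eight of ten lie between 28% and 32%: this step lies at the lower edge of that span, within a point of its end. Up to a reaction energy of -51.5 kcal/mol, their median, these steps make up the more downhill half, with saddle points at a median of 29%; the other half at 30%: within a point of each other: in this class the two halves do not part; this step is of the less downhill half. From class to class: of the 87 classes computed alike, the third whose median reaction energies are the most downhill (-107.9 kcal/mol to -31.5 kcal/mol) has its classes' saddle points at a median of 27%, the middle third 39%, the third at the uphill end (-9.5 kcal/mol to +39.7 kcal/mol) 51%; this step's class, at -51.5 kcal/mol, is of the first third; for related steps textbooks know this direction, the more downhill the earlier the saddle point, as the Hammond postulate. A next step of this step's class has 2 points to allow for around the class's median: eight of ten or more of its steps keep within that.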